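`CC(C)/[CH:3]=[S+:1]/[O-:6].C[C:9](C)=[CH:7]CC#N`

Trust nothing that is not drawn. The ring of reacting atoms has five members: C3, S1, O6, C7 and C9, read around the ring and closed from C9 back to C3. The step as drawn is `CC(C)/[CH:3]=[S+:1]/[O-:6].C[C:9](C)=[CH:7]CC#N>>CC(C)[C@@H:3]1[S:1][O:6][C@@H:7](CC#N)[C:9]1(C)C`. The step drawn here, read from left to right, is a 1,3-dipolar cycloaddition of a sulfine (a thiocarbonyl oxide) to an alkene.

On the left, C3 carries an isopropyl group and a hydrogen and is doubly bonded to S1. S1 bears the positive formal charge and O6, attached to S1, the negative one. In the alkene, C9 carries two methyl groups and is doubly bonded to C7, which carries a hydrogen and the cyanomethyl group.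

The drawing fixes which atoms meet: C3 ends up on C9, the carbon with the two methyl groups, and O6 ends up on C7, the carbon with the cyanomethyl group. Two bonds form, C3-C9 and O6-C7. C3-S1 drops to a single bond, and C9-C7 drops to a single bond. S1-O6 is drawn as a single bond on both sides. Both formal charges are gone on the right, and C3 and C7 are drawn as stereocentres there. The transition state is the exo one, with the cyanomethyl group as the reference group.

All of that is read from the drawing; the rest has to come from the calculation. Energies are given in electronic energy at B3LYP-D3(BJ)/def2-SVP in the gas phase, unless something else is named, and a barrier is counted from the complex of the two partners. The bond orders are of Wiberg's kind, in the IAO basis.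

How far apart do C3 and C9 stand on the climb, and O6 and C7? At 27% of the stretch of the path in which the bonds change the electronic energy at B3LYP-D3(BJ)/def2-SVP in the gas phase is 13.7 kcal/mol above the complex of the two partners, with C3-C9 at 2.47 Å (bond order 0.15), O6-C7 at 2.30 Å (0.15).

Where, then, does the transition state lie? The transition state lies at 48% of the stretch of the path in which the bonds change. Is it early or late? Judged by how far the bond changes have come, the transition state is early.

How high is that saddle point? The calculation finds an 18.0 kcal/mol barrier in electronic energy above the complex of the two partners at B3LYP-D3(BJ)/def2-SVP in the gas phase. Beside it stands a 26.8 kcal/mol barrier in electronic energy above the complex of the two partners at ωB97M-V/def2-TZVP//B3LYP-D3(BJ)/def2-SVP in the gas phase.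

A sceptic still wants to know about the two new bonds. Do C3-C9 and O6-C7 change together, or one after the other? Along the path C3-C9 and O6-C7 change together. Where exactly does each pass the midpoint of its change? C3-C9 reaches half of its change at 55% of the stretch of the path in which the bonds change, and O6-C7 reaches half of its change at 57% of that stretch.

Past the saddle point, how far apart do C3 and C9 stand, and O6 and C7? At 76% of the stretch of the path in which the bonds change the electronic energy at B3LYP-D3(BJ)/def2-SVP in the gas phase is 5.1 kcal/mol above the complex of the two partners, with C3-C9 at 1.93 Å (bond order 0.76), O6-C7 at 1.80 Å (0.72). At 76% of that stretch the path is not yet at its end: the energy there lies 34.4 kcal/mol above the minimum at the product end of the path. The step as a whole has a -29.3 kcal/mol reaction energy in electronic energy between the minima at the two ends of the path at B3LYP-D3(BJ)/def2-SVP in the gas phase. A basis as small as def2-SVP describes oxidised sulfur poorly. On the same geometries the more reliable ωB97M-V/def2-TZVP gives this step a reaction energy of -24.5 kcal/mol.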